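How much does one added carbon on the sulfonyl group change the barrier for closing this ring, when that carbon sits on no reacting atom? Note to self: start with the methyl member as drawn, `COC(=O)C[N+:2](=[CH2:9])[O-:6].CS(=O)(=O)[C:5]#[N:3]>>COC(=O)C[N:2]1[CH2:9][N:3]=[C:5](S(C)(=O)=O)[O:6]1`. The ethyl member keeps the partner `C=[N+]([O-])CC(=O)OC` and swaps `CS(=O)(=O)C#N` for `CCS(=O)(=O)C#N`, and that swap is the only change.

Reading the drawing: two bonds form, C9-N3 and O6-C5. The methylene carbon C9 goes to the nitrogen of the cyano group, and the oxygen O6 goes to its carbon C5. C9-N2 drops to a single bond, and N3-C5 drops to a double bond. The ring of the product has five atoms: N2, C9, N3, C5 and O6.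

Now the place of the change. The varied group is bonded to sulfur, and sulfur is bonded to C5. The group is therefore off the reacting atoms, with the sulfur between it and C5, an atom that gains a bond.

Open questions: does the barrier move at all, does the bond at C5 respond, and does the far bond at C9 respond?

Barrier comes first. Energies are given in electronic energy at ωB97M-V/def2-TZVP//B3LYP-D3(BJ)/def2-SVP in the gas phase and a barrier is counted from the separated molecules, unless something else is named. In the calculation, from the ethyl member to the methyl member the barrier in electronic energy above the separated molecules at ωB97M-V/def2-TZVP//B3LYP-D3(BJ)/def2-SVP in the gas phase goes down by 1.2 kcal/mol, from 3.5 kcal/mol to 2.3 kcal/mol.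

Next, the transition state of each member, bond by bond. The bond orders are of Wiberg's kind, in the IAO basis, at B3LYP-D3(BJ)/def2-SVP. C5 carries the sulfonyl group, and O6-C5 is the new bond at that atom, so O6-C5 is the one to ask about, with C9-N3 as its counterpart at the other end of the partner. How far has each come within a member? O6-C5 and C9-N3 are about equally far along at the transition state of the methyl member, and O6-C5 and C9-N3 are about equally far along at the transition state of the ethyl member.

What about lengths and progress across the pair? Set side by side, the two members are about the same in the C9-N3 distance, the O6-C5 distance, the share of its change in bond order that C9-N3 has made and the share of its change in bond order that O6-C5 has made, all at the transition state. As for the place along the path, the transition state is early in both members.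

Where does the step end? The two products are `COC(=O)CN1CN=C(S(C)(=O)=O)O1` and `CCS(=O)(=O)C1=NCN(CC(=O)OC)O1`. For these, the reaction energy in electronic energy between the separate, relaxed molecules of the two sides at ωB97M-V/def2-TZVP//B3LYP-D3(BJ)/def2-SVP in the gas phase for the methyl member, -36.7 kcal/mol, is lower than that for the ethyl member, -35.5 kcal/mol.

How far does the effect on the barrier hang on the level of theory? As computed, the barrier in electronic energy above the separated molecules at B3LYP-D3(BJ)/def2-SVP in the gas phase for the methyl member, -5.5 kcal/mol, is lower than that for the ethyl member, -4.3 kcal/mol.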